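The forecaster could see the drawn reactant `[H]/[N:7]=[CH:6]/C(=C)[C:5](C)([OH:9])[CH:2]=C`, the drawn product `C=C([CH:6]([NH2:7])[CH:2]=C)[C:5](C)=[O:9]`, the bonds that change and the method to be used; it could see no energy, no length and no bond order from the calculation. The structures themselves already say what must happen. C5 carries a methyl group, the hydroxyl oxygen O9 with its hydrogen H9, and the vinyl carbon C2. One carbon, which bears a methylidene group, links C5 to the imine carbon C6, and C6 is doubly bonded to N7. In the product the vinyl group sits on C6, the former H9 sits on N7, and C5 has become a ketone carbon. Thus C5-C2 breaks and C6-C2 forms, while O9-H9 breaks and N7-H9 forms. C5-O9 rises to a double bond. C6-N7 drops to a single bond.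

The forecaster pictured all of this as one cyclic group transfer. It reasoned that a migrating carbon should cost more than a migrating hydrogen, since carbon would bridge two centres less readily and the bonds to be broken would be strong ones. The forecaster judged that the product should be the more stable side. Even so, it expected the stretching of a carbon-carbon bond and an oxygen-hydrogen bond in one ring to be expensive. The vinyl carbon was expected to sit about midway between its old and its new partner, with the breaking bond stretched past the single-bond value. The hydrogen was expected to be in transit but still closer to oxygen than to nitrogen. The forecaster reasoned that making and breaking would be balanced and that the energy released would be moderate, so that the transition state should be central.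

The optimised saddle point is a ring of six reacting atoms with a single imaginary frequency of 522i cm-1. The bond that lets the vinyl group go starts from C5-C2 measuring 1.53 Å at the reactant end of the path, and the saddle point has C5-C2 measuring 2.10 Å at the transition state. On this length, the forecast of 2.15 Å for C5-C2 was 0.05 Å too long, which counts as a hit. The partner bond of the migrating carbon appears as C6-C2 measuring 2.37 Å. The hydrogen comes next: the saddle point shows O9-H9 measuring 1.56 Å and N7-H9 measuring 1.08 Å. The guess that the hydrogen would still be closer to oxygen than to nitrogen does not hold. The forecast of 1.30 Å for N7-H9 was 0.22 Å too long.

How far has each bond come? For this question the bond orders are of Wiberg's kind, in the IAO basis and the charges are IAO charges, at B3LYP-D3(BJ)/def2-SVP. In the hydrogen transfer, O9-H9 has made 79% of its change in bond order at the transition state, and N7-H9 has made 76% of its change in bond order. In the carbon transfer, C5-C2 has made 60% of its change in bond order, and C6-C2 has made 22% of its change in bond order. Over the whole set, on average the four forming and breaking bonds stand at 59% of their change in bond order. As to the place of the saddle point on the path, the blind forecast that the transition state would be central holds: this is a central transition state.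

The energies remain, and what follows is electronic energy at M06-2X/def2-TZVP on geometries from B3LYP-D3(BJ)/def2-SVP in the gas phase wherever nothing else is named, with each barrier counted from the minimum at the reactant end of the path. The two ends of the path are separated by a reaction energy of -4.4 kcal/mol in electronic energy between the minima at the two ends of the path at M06-2X/def2-TZVP//B3LYP-D3(BJ)/def2-SVP in the gas phase. The climb to the saddle point is a barrier in electronic energy above the minimum at the reactant end of the path at M06-2X/def2-TZVP//B3LYP-D3(BJ)/def2-SVP in the gas phase that comes to 63.8 kcal/mol. Set against this number, the blind forecast of 39.0 kcal/mol for the barrier in electronic energy above the minimum at the reactant end of the path at M06-2X/def2-TZVP//B3LYP-D3(BJ)/def2-SVP in the gas phase was 24.8 kcal/mol too low.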